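The dipole `C/[N:7]=[N+:8](\C)[N-:2]C(=O)C(F)(F)F` carries a trifluoroacetyl group on N2 and methyl groups on N7 and N8, and both reactions share it. The alkyne is `[CH:3]#[C:6]c1ncco1` in the oxazol-2-yl member and `[CH:3]#[C:6]C(C)C` in the isopropyl member. C3 is the terminal carbon of each alkyne. C6 bears the group that varies, so the one change sits directly on an atom that gains a bond. N7-C6 and N2-C3 form, and a ring of five atoms closes.

What could be foreseen from the structures alone? The forecaster pictured the isopropyl group as a weak donor that would gain little from the trifluoroacetyl dipole. The forecaster argued that the flat oxazol-2-yl ring would conjugate with the triple bond and narrow the frontier gap of the alkyne from both sides. It judged that the flat ring would be less demanding near N7 than a branched isopropyl group. The forecaster expected the oxazol-2-yl member to have the lower barrier, and it guessed how wide the gap would be.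

Barriers are counted from the separated molecules; unless something else is named they are given in electronic energy, in the gas phase, at ωB97M-V/def2-TZVP//B3LYP-D3(BJ)/def2-SVP. On the ordering of the two members, the blind forecast that the oxazol-2-yl member would have the lower barrier holds: the barrier in electronic energy above the separated molecules at ωB97M-V/def2-TZVP//B3LYP-D3(BJ)/def2-SVP in the gas phase for the oxazol-2-yl member, 9.6 kcal/mol, is lower than that for the isopropyl member, 12.5 kcal/mol. The blind forecast of 3.0 kcal/mol for the gap by which the oxazol-2-yl member would lie below the other, both barriers taken in electronic energy above the separated molecules at ωB97M-V/def2-TZVP//B3LYP-D3(BJ)/def2-SVP in the gas phase, came out 0.1 kcal/mol too large, which counts as a hit. What, then, does the change on C6 do to the barrier? The barrier in electronic energy above the separated molecules at ωB97M-V/def2-TZVP//B3LYP-D3(BJ)/def2-SVP in the gas phase of the oxazol-2-yl member lies 2.9 kcal/mol below that of the isopropyl member.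

That leaves the transition states, and what has to be known there is how far each new bond has come. By bond order is meant the Wiberg bond order in the IAO basis, at B3LYP-D3(BJ)/def2-SVP. The group stands on C6. The bond to begin with is N7-C6. Here N7-C6 stands at 26% of its change in bond order at the transition state of the oxazol-2-yl member, while N7-C6 stands at 31% of its change in bond order at the transition state of the isopropyl member. And what of N2-C3, at the terminal carbon? The share of its change in bond order that N2-C3 has made at the transition state of the isopropyl member, 30%, is smaller than that at the transition state of the oxazol-2-yl member, 36%. Within the isopropyl member, N7-C6 and N2-C3 are about equally far along at the transition state of the isopropyl member. Do the two bonds, averaged, tell anything further? The mean share of their change in bond order that the two forming bonds have made at the transition state of the isopropyl member, 31%, and that at the transition state of the oxazol-2-yl member, 31%, are about the same. How evenly do they change? The synchronicity at the transition state of the isopropyl member, 0.98, is larger than that at the transition state of the oxazol-2-yl member, 0.83. Where on the path do these structures stand? The transition state is early in both members. And where does the step end? The reaction energy in electronic energy between the separate, relaxed molecules of the two sides at ωB97M-V/def2-TZVP//B3LYP-D3(BJ)/def2-SVP in the gas phase for the isopropyl member, -61.8 kcal/mol, is higher than that for the oxazol-2-yl member, -66.2 kcal/mol. One check remains, at the level of the geometries themselves: the barrier in electronic energy above the separated molecules at B3LYP-D3(BJ)/def2-SVP in the gas phase for the oxazol-2-yl member, 3.2 kcal/mol, is lower than that for the isopropyl member, 5.8 kcal/mol.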